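Next to the moving part sit a cyano-bearing thiophene on the amide nitrogen and a chlorinated benzene on the carbonyl carbon: `N#C[c:5]1c2c(s[c:4]1[NH:2][C:3](=[O:6])[c:7]1cc(OCCN)ccc1Cl)CNCC2`. N2 carries H2 and the thiophene carbon C4, while C3 carries O6 and the benzene carbon C7. C4 is bonded to the ring sulfur and to C5, which holds the nitrile, and the thiophene shares an edge with a saturated ring containing an amine. The benzene ring has a chlorine on the carbon beside C7 and an aminoethoxy chain across the ring from that chlorine. The step is a turn around the carbon-nitrogen bond in an N-aryl amide. Watch H2 and C4 at one end of C3-N2 and O6 at the other. The coordinates and energies stem from a neural network potential named OrbMol v2.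

The forecaster read the start as the familiar secondary amide arrangement, with the thienyl ring on the oxygen side and H2 opposite O6, and thought an attractive contact between ring sulfur and O6 held ring and amide in a common plane. The end form put the thienyl ring beside the chlorinated benzene ring, which the forecaster judged crowded, forced to twist and stripped of that sulfur contact, with the carbonyl and ring dipoles worse arranged, and it therefore had to lie clearly uphill. The aminoethoxy chain could fold and recover a little, but it sat too far from the amide to count for much. For the barrier, the forecaster looked to the lost overlap between the nitrogen lone pair and the carbonyl, reasoning that the electron-poor cyano thiophene already competed for that pair and weakened the partial double bond, which put the climb below that of an alkyl amide. The twisted ortho-chlorobenzoyl group gave the carbonyl little donation and kept it demanding, offsetting part of this, and the lost contacts of the start added to the climb. At the saddle, the forecaster pictured C3-N2 giving up most of its double-bond character and stretching, with nitrogen going somewhat pyramidal.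

Now the calculation, geometry up front. The potential imitates ωB97M-V in def2-TZVPD. The side of O6 is held by C4 at the start and by H2 at the end. The torsion O6-C3-N2-H2 is about 175° at the start, 63° at the saddle point and about -5° at the end. The dihedral angle O6-C3-N2-C4 reads -62° at the saddle point, against about 0° at the start and about 180° at the end. C3-N2 is 1.37 Å at the start, 1.46 Å at the saddle and 1.38 Å at the end. The guess for the axis at the saddle point, 1.43 Å, turned out 0.03 Å too short. C3-O6 passes from 1.21 Å at the start to 1.20 Å at the saddle and to 1.21 Å at the end. The total of the bond angles around N2 is 360° at the start, about 335° in the transition state and 360° at the end. At the saddle point C4 and H2 straddle the carbonyl plane and lean toward O6. C4-N2 turns as well on the way. The twist about C4-N2 (zero when flat) is about 5° at the start, about 45° in the transition state and about 75° at the end. C3-C7 turns as well on the way. At the saddle point C3-C7 reads 1.49 Å; it is 1.50 Å at the start and 1.50 Å at the end.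

Energies next. The measure is gas-phase electronic energy, from the starting form. The forward step carries a barrier of 16.3 kcal/mol. One starting conformer stands behind the barrier. On the barrier the forecaster gave 17.0 kcal/mol, which is 0.7 kcal/mol too high. The end form then faces 15.1 kcal/mol for the reverse step. The second minimum sits 1.2 kcal/mol above the first. The guess for end minus start, 6.5 kcal/mol, came out 5.3 kcal/mol too high. Only one of the two ways over the top was calculated.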